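The labelled bonds to track in `[H]/N=[C:8](/O)[CH2:2]/[C-:6]=[O+:3]/[H]>>[H]/N=[C:8](/O)[C:6]([OH:3])=[CH2:2]` start with C8-C6 and C8-C2. C8-C6 forms. C8-C2 breaks. The steps of one class all share one pattern of changing bonds between the same elements; in this step a carbon-carbon bond forms, a carbon-carbon bond breaks, a carbon-carbon single bond becomes a double bond and a carbon-oxygen double bond becomes a single bond; the members are steps that start from one molecule, taken from a public data set and computed anew. Of a structure only the changing bonds, and which of them have an atom in common, decide on membership; 10 non-hydrogen atoms is the largest member's size. The reactant is an open chain, and the three carbons to keep track of run C8, C2, C6. C8 sits at one end and carries a hydroxyl group plus a nitrogen joined by a double bond, with one hydrogen on that nitrogen. C2, in the middle, is a methylene carbon with two hydrogens, singly bonded to C8 and C6. C6, at the other end, bears no hydrogen and carries a formal negative charge; its two neighbours are C2 and O3. O3 is double-bonded to C6, has a formal positive charge and bears one hydrogen. In the same step, C6-O3 drops to a single bond and C6-C2 rises to a double bond. At the saddle point, C8, C2 and C6 form a three-membered ring, and O3 lies outside it. The product has no formal charges: C6 now bears C8, the hydroxyl oxygen O3 and the methylene end C2. Geometries from B3LYP-D3(BJ)/def2-SVP; on them electronic energies in the gas phase, barriers from the minimum at the reactant end of the path. Between M06-2X/def2-TZVP and ωB97M-V/def2-TZVP this step's barrier moves by +2.1 kcal/mol: from 22.4 kcal/mol to 24.5 kcal/mol. Over 62 steps of the class, computed alike, that change has a median of +1.8 kcal/mol; its middle eight tenths run from +1.2 kcal/mol to +3.1 kcal/mol: this step lies inside that span. Take the barrier at M06-2X/def2-TZVP of a next step computed alike and add the median of its class; the barrier at ωB97M-V/def2-TZVP should lie within 1.3 kcal/mol of that: in the class itself that held for eight of ten or more of the steps. This step's own barriers, 22.4 kcal/mol at M06-2X/def2-TZVP and 24.5 kcal/mol at ωB97M-V/def2-TZVP, differ by 2.1 kcal/mol; with the median added the sum reads 24.2 kcal/mol and misses by 0.3 kcal/mol: within the allowance. This step is one of the 62 steps counted.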